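Here is the step on the board: `c1cc(cc(C(F)(F)F)c1)[CH2:5]c1cc2CCNCCc2nn1.[N:4]1([O:9])C(c2c(cccc2)C1=O)=O>>C(F)(F)(c1cccc([CH:5]c2nnc3CCNCCc3c2)c1)F.[OH:9][N:4]1C(c2ccccc2C1=O)=O`.

The forecaster thought of C5 as a methylene carbon flanked by two rings. In kind, the step is a hydrogen atom transfer to the phthalimide N-oxyl radical. The radical left at C5 should spread into both the trifluoromethyl-substituted benzene ring and the pyridazine ring, so the forecaster judged the bond to H5 to be weak. The forecaster reasoned that the two carbonyl groups would destabilise the oxyl radical, and that the new oxygen-hydrogen bond should be fairly strong. These two points should make the step slightly exothermic.

Polar effects should work slightly against the transfer. The forecaster argued that an electrophilic oxyl radical would prefer a hydridic hydrogen, and that the trifluoromethyl group and the pyridazine ring would make charge transfer toward oxygen less favourable. The forecaster reasoned that the binding of the two partners would count in the climb. Zero-point loss in the stretching carbon-hydrogen mode should ease the barrier, while a tighter transition state should add a small entropy cost. The forecaster concluded with one figure for the free energy barrier.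

The forecaster pictured a nearly symmetric, slightly early transition state. It expected C5-H5 and H5-O9 to stretch to similar lengths. The hydrogen should lie slightly nearer the donor in relative terms.

We turn now to the calculation. OrbMol v2 (a neural network potential) gave both energies and geometries. The potential was fitted to ωB97M-V/def2-TZVPD. Electronic energies were corrected by a small network trained on similar steps at the potential's target DFT level. For all that comes next, energies are gas-phase free energy (Grimme's treatment of low modes, at 298 K and 1 atm), counted from the complex of the two partners. Across the step the computation yields a 2.0 kcal/mol reaction energy between the minima at either end, with the products together as one complex. At this level, and between these complexes, the step is uphill in free energy, so the guess of a slightly downhill step did not hold. For the climb we write down an activation barrier of 20.4 kcal/mol. The blind forecast of 12.0 kcal/mol for the barrier came out 8.4 kcal/mol too low. The start is one located arrangement of the partners, in one conformer, which need not be the lowest.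

Back to the atoms on the board: H5 leaves C5 and binds to O9, so C5-H5 breaks and H5-O9 forms. Beside these two bonds we note N4-O9 of length 1.25 Å at the start of the path, N4-O9 at 1.31 Å at the saddle point and N4-O9 at 1.36 Å at the path's product end. On the carbon side we have a C5-H5 length of 1.09 Å at the path's start. Next comes C5-H5 at 1.29 Å in the transition state. The forecast of 1.27 Å for C5-H5 proved 0.02 Å too short. On the oxygen side we write H5-O9 at 0.97 Å at the product end of the path and H5-O9 at 1.26 Å at the transition state. For this bond, the forecast of 1.25 Å for H5-O9 was 0.01 Å too short. The correction enters the electronic energy only, and the thermal terms are the potential's own.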